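What has to be made and broken in `CC(C)[C:8]#[N+:5][O-:2].C1[CH:1]=[CH:4]1>>CC(C)[C:8]1=[N:5][O:2][C@H:4]2C[C@@H:1]12`? C8-C1 and O2-C4 are the two bonds to make, and no bond drawn in either reactant breaks outright. What gives way is bond order: C8-N5 drops to a double bond and C1-C4 drops to a single bond.

Which atoms of the nitrile oxide take part? Its chain runs from C8 through N5 to O2, with the isopropyl group on C8, a formal plus on N5 and a formal minus on O2. The two ends of that chain, C8 and O2, are the atoms that take on new neighbours. N5 gains no new neighbour, and N5-O2 is drawn as a single bond in both the reactant and the product.

What does the other reactant bring? In the cyclopropene, C1 and C4 are the two doubly bonded carbons of a three-membered ring, closed by an unlabelled methylene carbon. They are alike as drawn: each bears one hydrogen and each is joined to that methylene carbon.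

What comes out of the cycloaddition? The atoms C8, N5, O2, C4 and C1 make up a five-membered ring in the product, with C8 doubly bonded to N5 and the isopropyl group still on C8. That ring shares the C1-C4 edge with the three-membered ring, which stays in place with its methylene carbon, so the product is a fused bicycle. C1 and C4 are stereocentres there, and the drawn product carries no formal charges.

What shape does the crossing take? At the saddle point the reacting atoms form a ring of five atoms.

How high is that saddle point?

Energies are electronic, at B3LYP-D3(BJ)/def2-SVP; the barrier is counted from the complex of the two partners; each number in a solvent rests on single points at the gas-phase geometries and is set against the gas phase; 0.5 kcal/mol or less counts as about the same. The calculation gives this step a barrier of 9.6 kcal/mol in the gas phase.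

Acetonitrile raises the barrier by 0.8 kcal/mol in the conductor-like model and raises it by 0.9 kcal/mol in SMD. Toluene raises the barrier by 0.4 kcal/mol in the conductor-like model and raises it by 0.8 kcal/mol in SMD: the first counts as about the same as in the gas phase. Acetonitrile and toluene leave the barrier about where the other does, 0.4 kcal/mol apart, both in the conductor-like model.

By charge is meant the IAO charge. The labelled atoms are C8, N5 and O2 of the nitrile oxide and C1 and C4 of the cyclopropene: C8-C1 and O2-C4 form, C8-N5 drops to a double bond, C1-C4 drops to a single bond, and N5-O2 is drawn single on both sides. At the transition state the labelled atoms bear 0.12 e less charge, signs aside, than at the reactant end of the path. Take 100 steps computed alike whose labelled atoms bear over 0.10 e less charge, signs aside, at the transition state: acetonitrile in the conductor-like model lowers the barrier in 31 of them, leaves it about the same in 37 and raises it in 32; this step is among the 32 with the higher barrier; in SMD acetonitrile raises this step's barrier.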